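The bonds that change can be read off the drawn reaction, `CC(=O)N(C)[C:4]([S:3][CH2:8][CH:6]=[CH2:2])=[CH2:1]>>CC(=O)N(C)[C:4](=[S:3])[CH2:1][CH2:2][CH:6]=[CH2:8]`. The reactant is an allyl vinyl sulfide whose vinyl carbon also bears an acetylated methylamino group; the product is a thioamide carrying a butenyl chain. One bond forms, C1-C2, and one bond breaks, S3-C8, within a ring of six reacting atoms that has the boat shape at the transition state.

In e, and in the order reactant end of the path, transition state, product end, the labelled atoms bear these IAO charges, at B3LYP-D3(BJ)/def2-SVP: C1 -0.33, -0.28, -0.25; C4 0.00, -0.01, 0.03; S3 0.14, -0.07, -0.16; C8 -0.32, -0.25, -0.29; C6 -0.12, -0.14, -0.12; C2 -0.29, -0.23, -0.23. S3 is the sulfur that links the allyl methylene group to the substituted vinyl carbon in the reactant and stands as the thiocarbonyl sulfur in the product; on the way to the transition state S3 has become more negative by 0.21 e: the largest such shift among the labelled atoms. By the transition state the larger part of the shift in charge on the labelled atoms has taken place.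

Again reactant end, transition state, product end of the path: the Wiberg orders (IAO basis, at B3LYP-D3(BJ)/def2-SVP) of the bonds that change: C1-C2 0.00, 0.37, 0.98; S3-C8 0.97, 0.44, 0.00; C4-S3 1.04, 1.34, 1.67; C8-C6 1.04, 1.45, 1.98; C1-C4 1.86, 1.46, 1.01; C6-C2 1.96, 1.48, 1.03. C8 is the methylene carbon of the allyl group that is attached to sulfur, while C1 and C2 are the two terminal methylene carbons, one of the vinyl group and one of the allyl group; of the bonds that form or break, S3-C8, which breaks, has come furthest at the transition state, 55% of its change in bond order, and C1-C2, which forms, least, 38%. A synchronicity of 1 would mean that the bonds that form or break (C1-C2 and S3-C8) have all gone through the same share of their change in bond order at the transition state; it is 0.81, and the bonds that only change their order are not counted in it. Two of the changing bonds end at the sulfur atom, the one to the allyl group and the one to the carbon that bears the nitrogen. The Wiberg orders of an atom's own changing bonds, summed at the reactant end of the path, then at the transition state, then at the product end: S3 (S3-C8 and C4-S3): 2.01, 1.78, 1.67, with a value at the transition state that is neither its lowest nor its highest by as much as 0.10. For the passage of the allyl group from sulfur to carbon the calculation gives a barrier of 30.3 kcal/mol in electronic energy above the reactant at its lowest located minimum at ωB97M-V/def2-TZVP//B3LYP-D3(BJ)/def2-SVP in the gas phase.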